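At which point of its path does the saddle point of this step lie, and where does that stand among the steps of its class, for `C[n:1]1[n:2][n:9][c:6](-c2ccc(-c3ccc(Cl)cc3)o2)[n:5]1>>C[N-:1][N+:5]#[C:6]c1ccc(-c2ccc(Cl)cc2)o1.[N:2]#[N:9]`?

Two bonds have to break, C6-N9 and N1-N2, and no bond forms between atoms that start out apart. Both bonds lie in the tetrazole ring of the reactant, `C[n:1]1[n:2][n:9][c:6](-c2ccc(-c3ccc(Cl)cc3)o2)[n:5]1`. This ring has five members: four nitrogen atoms and one carbon atom. Going round it, one meets N1, N2, N9, C6 and N5, and N5 is bonded back to N1. The step drawn here, read from left to right, is a loss of dinitrogen from a 2,5-disubstituted tetrazole to a nitrile imine.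

Breaking C6-N9 and N1-N2 divides the ring into two fragments. One fragment holds N2 and N9, which stay bonded to each other and leave as dinitrogen, `N#N`, drawn with a triple bond between them and with no substituent. The other fragment holds C6, N5 and N1 as an open chain, `C[N-:1][N+:5]#[C:6]c1ccc(-c2ccc(Cl)cc2)o1`. N5 stays bonded to both of its neighbours in this chain. As drawn, C6 is joined to N5 by a triple bond, N5 bears a formal positive charge and N1 bears a formal negative charge.

The groups at the reacting atoms are these. N1 carries a methyl group, and it keeps this group in the open chain. C6 carries a furan ring, bonded through a furan carbon next to the furan oxygen, and this link is untouched by the step. The other carbon next to the furan oxygen bears a chlorophenyl ring, with the chlorine para to the link between the two rings. N2, N9 and N5 carry no substituent. The two substituted ring atoms, N1 and C6, are both bonded to N5. Each bond that breaks runs from one of these substituted atoms to a bare nitrogen: C6 to N9 and N1 to N2. The two bare nitrogens at those ends, N2 and N9, are the atoms that depart as dinitrogen.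

At B3LYP-D3(BJ)/def2-SVP in the gas phase: electronic energies, counted from the minimum at the reactant end of the path; a bond's progress is the share made of its change in Wiberg bond order between the path's two ends. 43.6 kcal/mol is the barrier, +21.6 kcal/mol the reaction energy. The saddle point in numbers: C6-N9 1.81 Å (bond order 0.53) and N1-N2 2.10 Å (bond order 0.36). On the mean the two breaking bonds have come 66% of their way at the saddle point; the 328 steps of its class computed alike show a median of 68%, eight of ten between 67% and 71%: this step lies at the lower edge of that span, within a point of its end. Cut in two at their median reaction energy, +20.2 kcal/mol, these steps stand so: the less uphill half has its saddle points at a median of 68%, the other half at 68%: within a point of each other: in this class the two halves do not part; this step is of the more uphill half. Three classes computed alike, in the order of their median reaction energies, each with that median and with the median of how far the bonds have come at its saddle points: 42 steps of the kind a 1,3-dipolar cycloaddition of a nitrile imine to an imine: -52.4 kcal/mol, 21%; 179 steps of the kind a [4+2] cycloaddition of an alpha-oxoketene with a carbonyl compound to a 1,3-dioxin-4-one: -23.6 kcal/mol, 23%; this step's own class, 328 steps: +20.2 kcal/mol, 68%. Eight of ten or more of the steps of this step's class keep within 3 points of its median; allow for as much on a next step of the class.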